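Let us start with what the drawing tells us. The boron partner is `CO[B:5](OC)[CH2:4]/[CH:3]=[CH:2]/Cl`: B5 carries two methoxy groups and the methylene carbon C4. C4 is joined to C3, C3 is doubly bonded to C2, and C2 bears the chlorine, trans across the alkene. The other partner is formaldehyde, `[CH2:1]=[O:8]`, with only hydrogens on C1. The product is `CO[B:5](OC)[O:8][CH2:1][C@H:2](Cl)[CH:3]=[CH2:4]`.

Reading across the arrow, C2-C1 forms and B5-O8 forms, while C4-B5 breaks. C2-C3 drops to a single bond, C3-C4 rises to a double bond, and O8-C1 drops to a single bond. The six reacting atoms B5, O8, C1, C2, C3 and C4 close a ring at the transition state, and its shape is a chair.

What would one expect from the structures alone? The forecaster reasoned that boron would still pull the carbonyl oxygen in despite its two methoxy groups, so that B5-O8 should change before C2-C1. The forecaster thought the unhindered aldehyde should keep the barrier down. It reasoned that the chlorine on C2 would make that carbon a poorer nucleophile, and that the methoxy groups would make boron a weaker acid. Both effects were expected to add to the climb. The forecaster judged that the transition state would be central, since the carbon-carbon bond should be developed before boron lets go of C4. The forecaster held that the whole transfer would pass through one transition state with no hidden intermediate.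

Now we walk the path, and we need two conventions. On energies: unless something else is named, an energy here is an electronic energy at B3LYP-D3(BJ)/def2-SVP in the gas phase, and a barrier is counted from the complex of the two partners. On bonding: by bond order is meant the Wiberg bond order in the IAO basis, by charge the IAO charge.

Where is the top of the climb, and how do the three bonds around the ring stand there? The calculation finds that 42% into the stretch of the path in which the bonds change, the electronic energy at B3LYP-D3(BJ)/def2-SVP in the gas phase stands at 7.4 kcal/mol above the complex of the two partners; C2-C1 is 2.31 Å long (bond order 0.26), B5-O8 is 1.63 Å long (0.59), C4-B5 is 1.71 Å long (0.72). As for the location, the transition state lies at 42% of the stretch of the path in which the bonds change. On that question, the blind forecast that the transition state would be central does not hold: judged by how far the bond changes have come, the transition state is early.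

How high is that point? For the climb the calculation gives a barrier of 7.4 kcal/mol in electronic energy above the complex of the two partners at B3LYP-D3(BJ)/def2-SVP in the gas phase. On the same geometries the calculation also gives a barrier of 10.0 kcal/mol in electronic energy above the complex of the two partners at ωB97M-V/def2-TZVP//B3LYP-D3(BJ)/def2-SVP in the gas phase. On the height, the blind forecast of 12.0 kcal/mol for the barrier in electronic energy above the complex of the two partners at B3LYP-D3(BJ)/def2-SVP in the gas phase came out 4.6 kcal/mol too high.

Past the top, the thing to watch is boron's hold on its two neighbours in the ring, O8 on one side and C4 on the other, and the contact between C2 and C1. The calculation finds that 74% into the stretch of the path in which the bonds change, the electronic energy at B3LYP-D3(BJ)/def2-SVP in the gas phase stands at -8.8 kcal/mol above the complex of the two partners; C2-C1 is 1.76 Å long (bond order 0.81), B5-O8 is 1.44 Å long (0.93), C4-B5 is 2.02 Å long (0.29).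

Do the bonds at boron change one after the other? The calculation says that along the path B5-O8 changes before C4-B5. For the pair the forecaster spoke about, the blind forecast that B5-O8 would change before C2-C1 along the path has the numbers leaning its way: they put B5-O8 ahead, though not by enough on every measure for a firm call.

Is there any resting place between the two ends? On the shape of the path, the forecast that the path would run in one stage holds: the path runs in one stage.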